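`C[c:6]1[c:5](O)[c:1](O)[nH][cH:8]1`

The forecaster's first thought was that C1 and C8 should be pushed toward each other across the ring until they bond. I start from the same place. The reactant is `C[c:6]1[cH:8][nH][c:1](O)[c:5]1O`, a five-membered ring with one nitrogen. C1 and C8 are the two carbons next to that nitrogen. C1 carries a hydroxyl group, C5 carries the other one, C6 carries the methyl group. The product is `C[C:6]1=[C:5](O)[C:1]2(O)N[CH:8]12`. Nothing leaves and nothing is transferred. C1-C8 forms, and that cuts the ring into a three-membered ring with the nitrogen and a four-membered ring of carbons. I write the whole step down as `C[c:6]1[c:5](O)[c:1](O)[nH][cH:8]1>>C[C:6]1=[C:5](O)[C:1]2(O)N[CH:8]12`.

Now the forecast. The forecaster reasoned that the reactant would give up all of its ring delocalization. It reasoned that the product would carry two small fused rings in exchange, so the step should cost a great deal of energy. The forecaster thought that the hydroxyl group on C1 and the nitrogen lone pair could give some help, but it expected that help to fall short of the cost. From there the forecaster inferred that the transition state should look like the product and should come late on the path. It expected C1 and C8 to be already close to bonding distance at that point. For the barrier it guessed a value of the kind it thought typical for forcing such a ring into its bridged isomer.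

I turn to the calculation and begin with the geometry. The optimised saddle point has C1-C8 at 2.01 Å at the transition state. On this distance, the forecast of 1.95 Å for C1-C8 is 0.06 Å shorter than the calculated value and counts as a hit. For reference I note C1-C8 at 1.48 Å at the product end of the path.

Next question: how far have the bonds come? A convention is needed here: bond orders are Wiberg bond orders in the IAO basis and charges are IAO charges, at B3LYP-D3(BJ)/def2-SVP. The new bond shows a bond order of 0.44 for C1-C8 at the transition state. Around the carbon ring I find a bond order of 0.99 for C1-C5, a bond order of 1.73 for C5-C6 and a bond order of 0.99 for C6-C8. In terms of progress, C1-C8 stands at 41% of its change in bond order. I also note that along the path the bonds change in one stage. The blind forecast that the transition state would be late does not hold: the transition state is central.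

The charges on the two closing carbons come next. C1 goes from a charge of 0.23 e on C1 at the reactant end of the path to a charge of 0.38 e on C1 at the transition state. C8 goes from a charge of -0.14 e on C8 at the reactant end of the path to a charge of -0.33 e on C8 at the transition state.

Now the energies. I fix the convention: unless something else is named, an energy here is an electronic energy at ωB97M-V/def2-TZVP on geometries from B3LYP-D3(BJ)/def2-SVP in the gas phase, and a barrier is counted from the minimum at the reactant end of the path. Between the two ends the calculation finds a 64.6 kcal/mol reaction energy in electronic energy between the minima at the two ends of the path at ωB97M-V/def2-TZVP//B3LYP-D3(BJ)/def2-SVP in the gas phase. What remains is the height of the saddle point. One functional yields a barrier in electronic energy above the minimum at the reactant end of the path at B3LYP-D3(BJ)/def2-SVP in the gas phase that comes to 93.4 kcal/mol. A second one yields a barrier in electronic energy above the minimum at the reactant end of the path at M06-2X/def2-TZVP//B3LYP-D3(BJ)/def2-SVP in the gas phase that comes to 93.0 kcal/mol. The third, the one I count by, yields a barrier in electronic energy above the minimum at the reactant end of the path at ωB97M-V/def2-TZVP//B3LYP-D3(BJ)/def2-SVP in the gas phase that comes to 90.9 kcal/mol. As to that height, the blind forecast of 70.0 kcal/mol for the barrier in electronic energy above the minimum at the reactant end of the path at ωB97M-V/def2-TZVP//B3LYP-D3(BJ)/def2-SVP in the gas phase lies 20.9 kcal/mol under the calculated value.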